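The question is how high the barrier of the step `CO[C:5](C)=[C:2]=O.C1CC([CH:4]=[O:8])C1>>CO[C@@:5]1(C)[C:2](=O)[O:8][C@H:4]1C1CCC1` is, how long its two forming bonds are at the transition state, and where on the path that transition state lies.

On seeing the structures the forecaster thought of a formal cycloaddition of a ketene across an aldehyde that would close a four-membered lactone ring. The forecaster argued that the two new bonds would form with very different timing. It reasoned that the aldehyde oxygen O8 would be the most nucleophilic site present and that it would add to the electrophilic central carbon C2. It expected C5-C4 to stay loosely developed at the saddle point, and it expected C2-O8 to be considerably shorter than C5-C4 there. The forecaster mistook C5, which is the ketene's nucleophilic carbon, for an electrophile toward C4, and on that premise thought the methoxy group on C5 would make C5 a poorer one. It expected the methoxy and methyl groups to push C5-C4 longer still. The forecaster judged that the cyclobutyl group on C4 would raise the electron density at O8 slightly and would help C2-O8. The forecaster reasoned that neither molecule was strongly activated and that no catalyst was present. It expected the barrier to carry the cost of twisting into a four-membered ring and of losing translational and rotational freedom. The forecaster concluded that one bond mostly made and the other barely started would put the transition state in a central position on the path.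

The drawn structures fix the frame. C5 bears the methoxy and methyl groups, C4 bears the cyclobutyl ring and a hydrogen, and C2 keeps its carbonyl oxygen. Two bonds form, C5-C4 and C2-O8, and they close the ring of `CO[C@@]1(C)C(=O)O[C@H]1C1CCC1`.

For the calculation, partner A is `CO[C:5](C)=[C:2]=O`, which bears C2 and C5, and partner B is `[O:8]=[CH:4]C1CCC1`, which bears C4 and O8, and the path has a single stage. The optimised structure has C5-C4 measuring 2.43 Å at the transition state, and the forecast of 2.45 Å for C5-C4 is 0.02 Å longer than the calculated value and counts as a hit. The carbon-oxygen contact comes out with C2-O8 measuring 1.91 Å, and the forecast of 1.75 Å for C2-O8 is 0.16 Å shorter than the calculated value. The closed ring has C5-C4 measuring 1.56 Å at the product end of the path and C2-O8 measuring 1.36 Å.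

How far have the bonds come? By bond order is meant the Wiberg bond order in the IAO basis, by charge the IAO charge, at B3LYP-D3(BJ)/def2-SVP. The forming bonds carry C5-C4 with a bond order of 0.20 at the transition state and C2-O8 with a bond order of 0.33. The other two bonds in play carry C5-C2 with a bond order of 1.36 and C4-O8 with a bond order of 1.45. C5-C4 has made 21% of its change in bond order, and C2-O8 has made 31% of its change in bond order. On average the two forming bonds stand at 26% of their change in bond order, and the blind forecast that the transition state would be central does not hold: the transition state is early.

Charge comes next. Between the two molecules, partner A has given up 0.05 e of charge at the transition state, and partner B has taken up 0.05 e of charge at the transition state. The carbon atom of the new carbon-oxygen bond shows 0.34 e on C2 at the reactant end of the path, then 0.38 e on C2 at the transition state. Its oxygen atom shows -0.39 e on O8 at the reactant end of the path, then -0.42 e on O8 at the transition state.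

That leaves the energies. For these, barriers are counted from the separated molecules; unless something else is named they are given in free energy (harmonic, 1 atm), in the gas phase, at ωB97M-V/def2-TZVP//B3LYP-D3(BJ)/def2-SVP. Across the two sides of the step the calculation gives a reaction energy in free energy (harmonic, 1 atm) between the separate, relaxed molecules of the two sides at ωB97M-V/def2-TZVP//B3LYP-D3(BJ)/def2-SVP in the gas phase that comes to -26.2 kcal/mol. Continuum media are the next question. Going from the gas phase to the SMD (solvation model based on density) continuum model of acetonitrile at B3LYP-D3(BJ)/def2-SVP, in electronic energy, raises the barrier, counted from the separated molecules, by 1.5 kcal/mol. Going from the gas phase to the SMD (solvation model based on density) continuum model of toluene at B3LYP-D3(BJ)/def2-SVP, in electronic energy, raises the barrier, counted from the separated molecules, by 1.5 kcal/mol. The height of the climb in the gas phase remains. On the geometries optimised at B3LYP-D3(BJ)/def2-SVP, the saddle point's and those of the minima on both sides, the barrier in free energy (harmonic, 1 atm) above the separated molecules in the gas phase comes to 24.7 kcal/mol at B3LYP-D3(BJ)/def2-SVP, 30.7 kcal/mol at B3LYP/6-31G(d), 23.4 kcal/mol at B3LYP-D3(BJ)/6-31G(d), 29.0 kcal/mol at ωB97X-D/def2-SVP and 29.9 kcal/mol at ωB97M-V/def2-TZVP. The blind forecast of 36.0 kcal/mol for the barrier in free energy (harmonic, 1 atm) above the separated molecules at ωB97M-V/def2-TZVP//B3LYP-D3(BJ)/def2-SVP in the gas phase lies 6.1 kcal/mol over the calculated value.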